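`C[Si](C)(C)O[C:5]1=[CH:4][C@@H:8](C)[S:6](=O)(=O)[CH2:7]1>>C[Si](C)(C)O[C:5](/[CH:4]=[CH:8]/C)=[CH2:7].O=[S:6]=O`

`CC(C)[C:5]1=[CH:4][C@H:8](C)[S:6](=O)(=O)[CH2:7]1>>CC(C)[C:5](/[CH:4]=[CH:8]/C)=[CH2:7].O=[S:6]=O`

The two reactions drawn here belong to one class: read from left to right, each is a cheletropic loss of sulfur dioxide from a 3-sulfolene to a diene.

What stays the same in the trimethylsiloxy member and the isopropyl member: the starting molecule is a five-membered ring of four carbons and one sulfur, and the sulfur carries two oxygens. Going round the ring: S6, C7, C5, C4, C8, then back to S6. C4 and C5 share the ring double bond, and C8 carries a methyl group. Same bond changes in both: two bonds break, C8-S6 and C7-S6, and no new bond forms as drawn. C4-C5 drops to a single bond, while C8-C4 and C5-C7 each rise to a double bond. The one group that differs sits on C5. The trimethylsiloxy member has a trimethylsilyl unit joined to C5 through oxygen, and the isopropyl member has an isopropyl group joined to C5 through its central carbon. Worth noting where that is: C5 is the atom shared by C4-C5 and C5-C7, and it stands next to C7, one end of the breaking C7-S6 bond. Each reaction gives two products: sulfur dioxide, holding S6 and its two oxygens, and an open-chain diene with double bonds C5-C7 and C8-C4, a methylene end at C7, the methyl on C8 and the member's group on C5.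

The two barriers have the same kind of zero: the reactant at its lowest located minimum; all barriers here are electronic energies in the gas phase; a gap is called only where it is larger than 1.0 kcal/mol; the energies at both levels rest on the geometries optimised at B3LYP-D3(BJ)/def2-SVP.

At B3LYP-D3(BJ)/def2-SVP the calculation gives 15.1 kcal/mol for the trimethylsiloxy member and 19.5 kcal/mol for the isopropyl member; the trimethylsiloxy member's is the lower by 4.4 kcal/mol.

At B3LYP-D3(BJ)/def2-TZVP one finds a barrier of 20.0 kcal/mol for the trimethylsiloxy member and of 24.4 kcal/mol for the isopropyl member; the trimethylsiloxy member's is the lower by 4.4 kcal/mol.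

From B3LYP-D3(BJ)/def2-SVP to B3LYP-D3(BJ)/def2-TZVP the trimethylsiloxy member's barrier moves by +4.9 kcal/mol and the isopropyl member's by +4.9 kcal/mol: taken as the isopropyl member's barrier less the trimethylsiloxy member's, the gap is +4.4 kcal/mol before the change and after, the same to the tenth.

Over 438 counted pairs, made of 294 reactions of this class, 4.9 kcal/mol is the median size of a barrier's move and 0.5 kcal/mol that of a gap's; eight of ten gaps move by 1.2 kcal/mol or less; counted over the 266 pairs whose gap is called at B3LYP-D3(BJ)/def2-SVP: the same order at B3LYP-D3(BJ)/def2-TZVP in 223, the other order in none, too close to call in 43; the count takes in this pair too.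

Where a further pair of the class comes in, the gap at B3LYP-D3(BJ)/def2-TZVP is usually found within 1.2 kcal/mol of the gap at B3LYP-D3(BJ)/def2-SVP; against a gap's 0.5 kcal/mol, a barrier's own median move is 4.9 kcal/mol: twice as much or more; none of these numbers says how accurate either level is.

Worked on this pair: a move of 0.0 kcal/mol, within the allowance of 1.2 kcal/mol; and the order stands: the lower barrier is the trimethylsiloxy member's at B3LYP-D3(BJ)/def2-SVP and at B3LYP-D3(BJ)/def2-TZVP.

How often such an estimate holds was counted on some computed cases of the class; for further cases it may hold less often.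

B3LYP-D3(BJ)/def2-TZVP puts the barriers too low: on the same geometries ωB97M-V/def2-TZVP gives 29.4 kcal/mol for the trimethylsiloxy member and 33.6 kcal/mol for the isopropyl member.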